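Look at the reactant with me, `C[CH2:2][O:3][NH:5][C:7](N)=O`, and see what sits on the atoms that matter. C2 is a methylene carbon that carries a methyl group and is bonded to the oxygen O3. O3 is bonded to the nitrogen N5, which bears one hydrogen. On its other side N5 is joined to the carbonyl carbon C7, and C7 carries an amino group as well. Now the product, `C[CH2:2][N@@H+:5]([O-:3])[C:7](N)=O`. Here the ethyl group stands on N5, the nitrogen has a formal positive charge, and O3 has a formal negative charge and no carbon neighbour. What has to happen, then? C2-N5 forms and C2-O3 breaks, while O3 and N5 stay bonded, so the ethyl carbon moves from one atom to its direct neighbour.

What would you say of this step with only the drawings in hand? A forecaster was asked just that. The forecaster reasoned that a primary carbon could carry little positive charge while it migrates. It thought that the lone pair on N5 would be tied up with the carbonyl group at C7, so that N5 should be a poor nucleophile. The forecaster judged the overlap in a triangle of C2, O3 and N5 to be poor, and it reasoned that the charge-separated product should lie above the neutral reactant. From all this the barrier was expected to be very high. The forecaster argued that the transition state should be late, with the carbon-oxygen bond expected to loosen before the carbon-nitrogen bond is made. The forecaster pictured no intermediate, and the ethyl group would slide across in one continuous motion over one saddle.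

Now we follow the path itself, and two conventions come in front. On energies: unless something else is named, an energy here is an electronic energy at B3LYP-D3(BJ)/def2-SVP in the gas phase, and a barrier is counted from the minimum at the reactant end of the path. On bonds: bond orders are Wiberg bond orders in the IAO basis.

Where do the three atoms stand near the start of the stretch? Keep your eye on the two distances from C2: at 5% of the stretch of the path in which the bonds change the electronic energy at B3LYP-D3(BJ)/def2-SVP in the gas phase is 42.8 kcal/mol above the minimum at the reactant end of the path, with C2-N5 at 2.09 Å (bond order 0.03), C2-O3 at 1.71 Å (0.84).

Next, go to the top of the profile and look at the same two bonds again. In the calculation, at 64% of that stretch the energy is 74.2 kcal/mol, with C2-N5 at 1.86 Å (bond order 0.44), C2-O3 at 1.95 Å (0.36).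

How high is the saddle, then? The path's own level has a barrier of 74.2 kcal/mol in electronic energy above the minimum at the reactant end of the path at B3LYP-D3(BJ)/def2-SVP in the gas phase. A single-point energy on the same geometries yields a barrier of 73.1 kcal/mol in electronic energy above the minimum at the reactant end of the path at ωB97M-V/def2-TZVP//B3LYP-D3(BJ)/def2-SVP in the gas phase. On the height, the blind forecast of 52.0 kcal/mol for the barrier in electronic energy above the minimum at the reactant end of the path at B3LYP-D3(BJ)/def2-SVP in the gas phase came out 22.2 kcal/mol too low.

And where on the path is the saddle? The transition state lies at 64% of the stretch of the path in which the bonds change. As to that position, the blind forecast that the transition state would be late does not hold: judged by how far the bond changes have come, the transition state is central.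

How many stages does the profile have? The forecast that the path would run in one stage holds: the path has a single stage.

That leaves the sequence of the two bonds at C2. For the bond that breaks, C2-O3 reaches half of its change at 53% of the stretch of the path in which the bonds change. For the bond that forms, C2-N5 reaches half of its change at 66% of that stretch. Concerning the sequence, the blind forecast that C2-O3 would change before C2-N5 along the path has the numbers leaning in its favour: they put C2-O3 ahead, though not by enough on every measure for a firm call.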